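Look at the drawing with me: `Cl[C:2]#[N+:7][O-:8].FC(F)(F)[C:1](c1ccco1)=[O:5]>>FC(F)(F)[C@:1]1(c2ccco2)[O:8][N:7]=[C:2](Cl)[O:5]1`. Start with what sits on the reacting atoms. Partner A is `[O-:8][N+:7]#[C:2]Cl`, which bears C2, N7 and O8, and partner B is `[O:5]=[C:1](c1ccco1)C(F)(F)F`, which bears C1 and O5. In partner A, C2 carries a chlorine, and N7 links C2 to O8. In partner B, C1 carries a trifluoromethyl group and a furan ring, and O5 is the carbonyl oxygen on C1. The step drawn here, read from left to right, is a 1,3-dipolar cycloaddition of a nitrile oxide to a carbonyl group.

What has to happen? Compare the two sides of the drawing. Two bonds form, C2-O5 and O8-C1, and the product carries a five-membered ring. O5-C1 drops to a single bond. C2-N7, drawn triple on the left, stands double on the right. The chlorine, the trifluoromethyl group and the furan ring stay where they are. That leaves you with some open questions. How far has each new bond come at the transition state? Which partner gives electrons? What does it cost to bend each partner into shape? And how high is the climb?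

Take the geometry. The optimised saddle point has C2-O5 at 1.96 Å and O8-C1 at 2.20 Å at the transition state. Where do those two bonds finish? The path delivers C2-O5 measuring 1.36 Å at the product end of the path and O8-C1 measuring 1.44 Å.

How far along is the bonding, then? A word on the scale before you read any values: bond orders are Wiberg bond orders in the IAO basis and charges are IAO charges, at B3LYP-D3(BJ)/def2-SVP. The two new bonds show a C2-O5 bond order of 0.30 at the transition state and an O8-C1 bond order of 0.24. As for progress, C2-O5 stands at 29% of its change in bond order, and O8-C1 stands at 26% of its change in bond order. Which of the two has come further? At the transition state, C2-O5 and O8-C1 are about equally far along. Where does this point lie between reactant and product? The transition state is early, and along the path the bonds change in one stage.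

Now the electrons. Which way do they flow between the partners? Partner A has given up 0.08 e of charge at the transition state, and partner B has taken up 0.08 e of charge at the transition state.

Now for the climb. Unless something else is named, barriers are counted from the complex of the two partners and given in electronic energy, in the gas phase, at ωB97M-V/def2-TZVP//B3LYP-D3(BJ)/def2-SVP. How high is it? The step has a barrier of 13.8 kcal/mol above the complex of the two partners, in electronic energy at ωB97M-V/def2-TZVP//B3LYP-D3(BJ)/def2-SVP in the gas phase. And the cost of bending each partner? The electronic distortion energy of partner B at B3LYP-D3(BJ)/def2-SVP in the gas phase, 5.1 kcal/mol, is smaller than that of partner A, 19.4 kcal/mol. The two bent partners then meet with an electronic interaction energy of -18.4 kcal/mol between the two distorted partners at the transition state at B3LYP-D3(BJ)/def2-SVP in the gas phase. Where does the step end? The calculation finds a reaction energy of -38.7 kcal/mol between the minima at the two ends of the path, in electronic energy at ωB97M-V/def2-TZVP//B3LYP-D3(BJ)/def2-SVP in the gas phase.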